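How high is the barrier when a cyclohexyl radical meets this substrate, and where does the step finish? The reaction as drawn is `C(C)(/C=C/C(=O)O[C@H]1C=CC2[C@](C)(C[C@@](O)([C:7](=[CH2:8])C=O)C(=O)C=2)[C@H]1C)=C\[C@@H](C)CC.[CH:3]1CCCCC1>>C1=C2[C@](C)(C[C@](C1=O)([C:7]([CH2:8][CH:3]1CCCCC1)C=O)O)[C@@H](C)[C@@H](OC(/C=C/C(=C/[C@H](CC)C)C)=O)C=C2`. As drawn, the step is an addition of a carbon radical at the unsubstituted end of an alkene that bears a carbonyl group.

Take the left side of the drawing. The cyclohexyl radical carries its unpaired electron on C3, a carbon of a six-membered ring with no other group on it. The substrate has several carbon-carbon double bonds, but the drawn change touches only one of them, in the side chain. There, C8 is a methylene carbon, double-bonded to C7. C7 bears an aldehyde group and is joined to a ring carbon that carries a hydroxyl group and sits next to a ketone carbonyl.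

Now the right side. C8-C3 is the new bond, and C8-C7 drops to a single bond. No bond breaks. C7 now carries the unpaired electron, beside its aldehyde group.

Two questions follow from this. How close do C3 and C8 come at the transition state, and how much has the double bond stretched there? The double bond of the substrate appears as C8-C7 at 1.33 Å at the path's reactant end. Next comes C8-C7 at 1.36 Å at the transition state, beside C8-C3 at 2.34 Å at the saddle. The new bond and the former double bond then appear as C8-C3 at 1.55 Å at the end of the path and C8-C7 at 1.49 Å at the end of the path.

What does it cost to reach that saddle point? For this question, gas-phase free energy (low modes treated after Grimme, at 298 K and 1 atm) is meant, measured from the two partners' complex. Behind both geometries and energies stands the neural network potential OrbMol v2. Bonding C3 to C8 here comes with a 6.3 kcal/mol barrier. For the whole step, the calculation yields a reaction energy that comes to -22.4 kcal/mol from one end of the path to the other. The start is one located arrangement of the partners, in one conformer, which need not be the lowest. The potential was fitted to ωB97M-V/def2-TZVPD.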